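Which bonds have to break in `CCOC(=O)[C:8]1=[C:7](C)[CH2:6][S:5](=O)(=O)[CH2:1]1>>CCOC(=O)[C:8]([C:7](C)=[CH2:6])=[CH2:1].O=[S:5]=O`? You need to cut C6-S5 and C1-S5, the two bonds that hold the sulfur S5 in the ring. The step drawn here, read from left to right, is a cheletropic loss of sulfur dioxide from a 3-sulfolene to a diene. Now read the left side with me. What is the reactant? It is a five-membered ring of four carbons and one sulfur. S5 carries two oxygens, each on a double bond, and its ring neighbours are the methylene carbons C6 and C1. C6 is bonded to C7, C1 is bonded to C8, and C7 and C8 share the ring's double bond. What sits on those two carbons? C7 bears a methyl group, and C8 bears an ethyl ester group through its carbonyl carbon. Turn to the right side, where you find two molecules. One is sulfur dioxide: S5 with its two oxygens, now bonded to no carbon. The other is the diene, an ethyl ester with C6 and C1 as its methylene ends. What has become of the carbon skeleton? C6-C7 rises to a double bond, and so does C8-C1. C7-C8 drops to a single bond. Reaction energies are differences between the separate, relaxed molecules of the two sides; all energies are electronic energies in the gas phase; the geometries come from B3LYP-D3(BJ)/def2-SVP and stay the same at both levels. This step's reaction energy reads 21.1 kcal/mol at M06-2X/def2-TZVP and 22.2 kcal/mol at ωB97M-V/def2-TZVP: the reaction energy shifts by +1.1 kcal/mol. In this class, with 493 steps counted, the median shift is +0.8 kcal/mol, with eight of ten between +0.4 kcal/mol and +1.5 kcal/mol; among those counted, this step lies inside that span. Given a further step of the class, add 0.8 kcal/mol to its reaction energy at M06-2X/def2-TZVP to estimate the one at ωB97M-V/def2-TZVP, give or take 0.7 kcal/mol, as far as that span reaches from the median; what the margin covers is the shift's spread among the counted steps, not the error of either level. This step by the rule: 21.1 kcal/mol plus 0.8 kcal/mol comes to 21.9 kcal/mol; the calculation at ωB97M-V/def2-TZVP has 22.2 kcal/mol; the difference, 0.3 kcal/mol, is inside the margin.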